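A: Two bonds change in `C(OCC)Cn1c(N2CC[N:2](CCC)CCC2)nc2ccccc12.C[CH2:8][Br:7]>>CCC[N@@+:2]1([CH2:8]C)CCCN(c2nc3ccccc3n2CCOCC)CC1.[Br-:7]`: N2-C8 forms and C8-Br7 breaks. The step is an SN2 attack on an alkyl halide by a tertiary amine.

B: What do the two drawn sides show at N2?

A: In the substrate N2 is a neutral ring nitrogen carrying a propyl group. In the product it carries that propyl group, an ethyl group and a formal positive charge, and bromide stands apart as an anion. The other ring nitrogen, bearing the fused ring system, keeps all its bonds.

B: How high is the barrier of this step? And when somebody quotes one number for it, which kind of energy is that, and where does the count begin?

A: For now, the scale is gas-phase electronic energy, from the separated molecules, unless noted. Both geometries and energies were produced by OrbMol v2, a neural network potential. On that footing this step has a 21.4 kcal/mol barrier above the isolated molecules, in electronic energy. The barrier belongs to one initial conformer.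

B: That is the bare electronic energy. Where does the same saddle point stand in free energy?

A: There the step has a 35.5 kcal/mol barrier above the isolated molecules, in free energy (1 atm, 298 K, Grimme's treatment of low modes). Free energy in place of electronic energy lifts the barrier counted from the isolated molecules by 14.1 kcal/mol.

B: What do the low modes after Grimme mean in that free energy?

A: Each vibration's entropy lies between that of a harmonic oscillator and that of a free rotor, and the softer the vibration, the closer to the rotor, while zero-point energy and enthalpy stay harmonic.

B: The substrate and the bromoethane also form a pair at a minimum of their own. What does the barrier look like with that pair as the zero?

A: In electronic energy this step has a 27.2 kcal/mol barrier above the partners' complex, in electronic energy. From the complex of both partners the electronic barrier is 5.8 kcal/mol higher than from the separated molecules.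

B: And in free energy?

A: The step has a 28.7 kcal/mol barrier above the complex of the two partners, in free energy. The potential was trained to match ωB97M-V with def2-TZVPD.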